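Notes to self, starting at the reactant end, where nothing has changed yet. Two separate molecules: `Fc1ccc([C:3]#[N+:5][O-:8])cc1` and `C[C:6](Br)=[CH2:1]`. In the nitrile oxide, C3 carries the fluorophenyl ring and is drawn with a triple bond to N5; N5 has the formal plus charge and O8 the formal minus charge. In the alkene, C6 carries both the methyl group and the bromine, and C1 is the plain methylene end.

The product is `C[C@:6]1(Br)[C:3](c2ccc(F)cc2)=[N:5][O:8][CH2:1]1`. Reading it against the reactants: C3-C6 forms and O8-C1 forms, which are the two new bonds. C3-N5 drops to a double bond and C6-C1 drops to a single bond. O8-N5 is drawn single on both sides, so I leave it alone. The ring in the product has five members, going C6, C3, N5, O8, C1. Note the regiochemistry as drawn: the carbon end of the nitrile oxide goes to the substituted alkene carbon, the oxygen end to the methylene carbon. At the transition state the reacting atoms form a ring of five atoms.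

Questions to carry along the path. How long are the two new contacts at a point on the way up, and what are their bond orders there? Where on the path does the transition state lie? Do the bonds change in one go or in separate episodes? How high is the barrier, and what does a second level of theory make of it? Where do the atoms stand near the product end?

Conventions, so I do not mix things up later: energies are given in electronic energy at B3LYP-D3(BJ)/def2-SVP in the gas phase, unless something else is named, and a barrier is counted from the complex of the two partners. Also, the charges are IAO charges and the bond orders are of Wiberg's kind, in the IAO basis.

On the way up, the things to look at are the two gaps, C3 to C6 and O8 to C1. 26% into the stretch of the path in which the bonds change, the electronic energy at B3LYP-D3(BJ)/def2-SVP in the gas phase stands at 19.5 kcal/mol above the complex of the two partners; C3-C6 is 2.34 Å long (bond order 0.18), O8-C1 is 2.27 Å long (0.19).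

Next thing to locate is the top. In the calculation, the transition state lies at 37% of the stretch of the path in which the bonds change. As a label for it, judged by how far the bond changes have come, the transition state is early.

Its height: the optimised saddle point corresponds to a 20.7 kcal/mol barrier in electronic energy above the complex of the two partners at B3LYP-D3(BJ)/def2-SVP in the gas phase. Single-point energies on the same geometries give a 22.6 kcal/mol barrier in electronic energy above the complex of the two partners at ωB97M-V/def2-TZVP//B3LYP-D3(BJ)/def2-SVP in the gas phase.

Now the question of timing for the two new bonds. Each has a computed midpoint of its own change. C3-C6 reaches half of its change at 51% of the stretch of the path in which the bonds change. O8-C1 reaches half of its change at 52% of that stretch. On the overall shape, along the path the bonds change in one stage.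

Finally the product end. What to check there is whether the two ring-closing contacts have bonding lengths, what their bond orders are, and where the energy stands against the starting complex. 96% into the stretch of the path in which the bonds change, the electronic energy at B3LYP-D3(BJ)/def2-SVP in the gas phase stands at 20.8 kcal/mol below the complex of the two partners; C3-C6 is 1.60 Å long (bond order 0.94), O8-C1 is 1.60 Å long (0.86).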